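Which bonds does this step make and break, and what separates its two sides? As drawn, in `COC(=O)C[C:9]1=[C:1](C)[CH2:8]O[CH2:5]1>>COC(=O)C[c:9]1[c:1](C)[cH:8]o[cH:5]1.[H][H]`, a methyl group sits on C1 and an ester-bearing methylene group sits on C9; these are the two alkene carbons of the ring, and C8 stands next to C1 while C5 stands next to C9. The step drawn here, read from left to right, is a loss of dihydrogen from a five-membered ring (a 1,4-elimination across the ring). The reactant, `COC(=O)C[C:9]1=[C:1](C)[CH2:8]O[CH2:5]1`, is a dihydrofuran, a ring of four carbons and one oxygen, with a methyl ester at the end of its side chain. On the product side stand two molecules: the furan `COC(=O)C[c:9]1[cH:5]o[cH:8][c:1]1C` and dihydrogen `[H][H]`. C8 and C5 each carry two hydrogens in the reactant, and each is bonded to the ring oxygen. H8 sits on C8 and H5 sits on C5, while C1 and C9 carry no hydrogen. H8-C8 breaks and C5-H5 breaks. H8-H5 is the new bond, and it joins those two hydrogens into the dihydrogen molecule. In a drawing of the furan with localised bonds, C8-C1 gains double-bond character, C9-C5 gains double-bond character, and C1-C9 drops to a single bond. The class is one in which one molecule becomes two; everything here is at B3LYP-D3(BJ)/def2-SVP in the gas phase, the geometries and harmonic frequencies too; the two reaction energies told here are taken between the separate, relaxed molecules of the two sides, as the product side's energy less the reactant side's; each species counts as an ideal gas at 1 atm, 298.15 K. This step's reaction energy is 14.2 kcal/mol in electronic energy and 0.3 kcal/mol in free energy: a correction of -13.9 kcal/mol. By itself the entropy term is -7.8 kcal/mol: each of the two products has translation and rotation of its own, where the one reactant had a single share; the rest of the correction, -6.1 kcal/mol, is zero-point energy and thermal enthalpy. Class aside, over 8,144 computed steps in which one molecule becomes two, none larger than 24 non-hydrogen atoms, the middle one of the corrections is -15.1 kcal/mol; four in five stay between -17.1 kcal/mol and -13.3 kcal/mol; where no class is known, take 15.1 kcal/mol off the electronic reaction energy and keep a margin of 2.0 kcal/mol. That margin comes from the steps counted, most of which lose a small molecule, and does not hold for every class: many steps that split a molecule take off about 18 kcal/mol. Set apart as this class, 210 counted steps show a median correction of -14.7 kcal/mol, with -15.8 kcal/mol to -14.0 kcal/mol for four in five; the step told here stands over that range. Knowing the class sharpens the estimate: take 14.7 kcal/mol off the electronic reaction energy of a further step to reach the one in free energy, margin 1.1 kcal/mol, as far as that range reaches from the median; both margins are on the correction between the two kinds of energy, neither on the level's own error. For this step the coarser estimate is -0.9 kcal/mol, the computed value 0.3 kcal/mol: 1.2 kcal/mol away, inside the coarser rule's margin of 2.0 kcal/mol. With the class known, 14.2 kcal/mol less 14.7 kcal/mol comes to -0.5 kcal/mol, which leaves 0.8 kcal/mol to the computed 0.3 kcal/mol, inside the class's margin of 1.1 kcal/mol; on this step the class's rule is the closer of the two; since the class's margin is the longer side of the class's range, a step beyond the end nearer the median can still lie inside that margin.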